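Start with what sits on the reacting atoms in the reaction as drawn: `Cl[C:6]1=[CH:1][CH:3]=[CH:4]C1.C[CH:8]=[O:5]>>C[C@H:8]1[C@@H:4]2C[C@@:6](Cl)([CH:1]=[CH:3]2)[O:5]1`. The step drawn here, read from left to right, is a hetero-Diels-Alder reaction of a diene with a heterodienophile.

The diene is `Cl[C:6]1=[CH:1][CH:3]=[CH:4]C1`, a chlorocyclopentadiene. It is a five-membered ring with its two double bonds at C1-C6 and C4-C3, and an unlabelled methylene carbon joins C4 to C6 to close the ring. The two ends of the diene differ: C6 carries the chlorine, while C4 carries a hydrogen. The inner carbons C1 and C3 carry one hydrogen each. The heterodienophile is `C[CH:8]=[O:5]`, acetaldehyde. Its carbonyl carbon C8 carries a methyl group and a hydrogen, and O5 is the carbonyl oxygen.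

Two bonds form in this step. C4-C8 forms between the hydrogen-bearing end of the diene and the carbonyl carbon. C6-O5 forms between the chlorine-bearing end and the carbonyl oxygen. Within the diene, C1-C6 drops to a single bond, C4-C3 drops to a single bond and C3-C1 rises to a double bond. In the aldehyde, C8-O5 drops to a single bond. The chlorine, the methyl group and the methylene carbon stay attached to the atoms that carry them in the reactants. The transition state is endo, and at that saddle point the reacting atoms C4, C8, O5, C6, C1 and C3 form a ring of six atoms.

The product is `C[C@@H:8]1[O:5][C@:6]2(Cl)[CH:1]=[CH:3][C@H:4]1C2`, a bridged bicycle with oxygen in its new ring and the methylene carbon spanning C4 and C6. C6 now bears both chlorine and O5, C4 bears C8, and C8 bears its methyl group, a hydrogen and O5.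

Gas phase, electronic energies, barriers from the separated molecules; the geometries come from B3LYP-D3(BJ)/def2-SVP. This step's barrier is 24.7 kcal/mol at B3LYP/def2-SVP and 17.7 kcal/mol at B3LYP-D3(BJ)/def2-SVP: it moves by -7.0 kcal/mol. For that change the class's median is -7.2 kcal/mol over 638 steps computed alike; eight of ten lie between -8.9 kcal/mol and -6.0 kcal/mol; this step lies inside that span. For a next step of this class computed alike: add the class's median to the barrier at B3LYP/def2-SVP and allow for 1.7 kcal/mol: so near the sum came to the barrier at B3LYP-D3(BJ)/def2-SVP in eight of ten or more of these steps. For this step the sum is 17.5 kcal/mol and the barrier at B3LYP-D3(BJ)/def2-SVP 17.7 kcal/mol: 0.2 kcal/mol apart, within the allowance.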